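Which groups sit on the reacting atoms? In the reactant `C[C:1](=[O:6])[N-:9][N+:5]#[C:3]c1ccccc1F`, C3 carries a fluorophenyl ring, with its fluorine ortho to the ring carbon bonded to C3, and C1 carries a methyl group. C1 is also the carbonyl carbon, with O6 as its oxygen. N9 stands between C1 and N5, and the formal charges lie on these two nitrogens: minus on N9, plus on N5. The product is `C[c:1]1[o:6][c:3](-c2ccccc2F)[n:5][n:9]1`.

The step drawn here, read from left to right, is a ring closure of an N-acyl nitrile imine to a 1,3,4-oxadiazole.

Which bond is new on the product side? It is C3-O6, which joins the carbon at one end of the reactant's chain to the oxygen at the other. The drawn product holds a five-membered ring. O6 has two carbon neighbours there, C1 and C3, where the reactant gives it C1 alone.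

Which bonds are gone? None is gone between any two atoms.

How do the drawn bond orders differ? C1-O6 drops to a single bond. N9-C1 rises to a double bond. C3-N5, triple in the reactant, is a double bond in the product. Neither N9 nor N5 bears a formal charge in the product.

Both levels are run on one set of geometries, from B3LYP-D3(BJ)/def2-SVP; a reaction energy is the difference between the reactant and the product, each at its lowest located minimum; the energies are electronic, in the gas phase. For this step the calculation gives a reaction energy of -37.5 kcal/mol at M06-2X/def2-TZVP and of -41.0 kcal/mol at ωB97M-V/def2-TZVP, a shift of -3.5 kcal/mol. Within the class, over 134 counted steps, the shift has a median of -3.3 kcal/mol, eight of ten from -3.6 kcal/mol to -3.1 kcal/mol; this step, one of those counted, lies inside that span. For a further step in this class, the estimate of the reaction energy at ωB97M-V/def2-TZVP is the value at M06-2X/def2-TZVP less 3.3 kcal/mol, usually to within 0.3 kcal/mol, that span's farthest reach from its median; the margin tells how well the one level can stand in for the other in this class, not how accurate either is. Worked on this step, -37.5 kcal/mol less 3.3 kcal/mol makes -40.8 kcal/mol; the calculation at ωB97M-V/def2-TZVP has -41.0 kcal/mol; 0.2 kcal/mol apart, inside the margin.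

How often such an estimate holds was counted on some computed cases of the class; for further cases it may hold less often.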